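In `CC(C)(C)/[N:5]=[C:3](\C)[N:1]=[N+:4]=[N-:7]`, a tert-butyl group sits on N5 and a methyl group on C3. N5 has two neighbours: the central carbon of the tert-butyl group and, through a double bond, C3. C3 has three neighbours: N5, the carbon of its methyl group and N1. From N1 a chain of three nitrogen atoms runs through N4 to N7. This chain is drawn with two consecutive double bonds, a formal positive charge on the central atom N4 and a formal negative charge on the terminal atom N7. The reacting atoms thus make a row of five, N5, C3, N1, N4 and N7, and the molecule as drawn holds no ring.

The whole change takes place within this one molecule. N5-N7 forms and joins the two ends of the row. In the same step, C3-N1 rises to a double bond, and N5-C3 and N1-N4 each drop to a single bond. Nothing is lost or gained in the step, so reactant and product are isomers.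

The product `C[c:3]1[n:1][n:4][n:7][n:5]1C(C)(C)C` is a five-membered ring of one carbon and four nitrogen atoms. Going round it, the ring atoms are N5, C3, N1, N4 and N7, with N7 bonded back to N5. The tert-butyl group stays on N5, which is now a ring nitrogen between C3 and N7. The methyl group stays on C3, the single ring carbon, which lies between N5 and N1. The two groups therefore stand on neighbouring ring atoms, just as they stood on neighbouring atoms in the open chain. N1, N4 and N7 carry no substituent, and the formal charges drawn on N4 and N7 are absent from the product as drawn. The five atoms of the row have become the five atoms of the ring.

As drawn, this reaction is an azide-tetrazole ring closure; a card of that class is counted over 31 such reactions that we have computed ourselves, each with a path that joins its two ends; all of them start from an acetimidoyl azide. At ωB97M-V/def2-TZVP//B3LYP-D3(BJ)/def2-SVP in the gas phase, all energies are electronic; a barrier counts from the minimum at the reactant end of the path. The card's median barrier is 15.1 kcal/mol, and eight of ten of its barriers lie between 13.7 kcal/mol and 15.7 kcal/mol. The card's test on itself: each member is left out in turn and given the median of the others; the mean absolute error is 0.8 kcal/mol, and 97% of the estimates lie within two kcal/mol. The card's estimate for this reaction, made without it, comes to 15.1 kcal/mol. The calculation gives a barrier of 12.3 kcal/mol. Among the card's barriers this one lies under the lower end of the span that holds eight of ten. The estimate missed by 2.8 kcal/mol, too high; that is larger than the card's mean error of 0.8 kcal/mol. At the saddle point, for N5-N7 the card's middle eight tenths run from 2.13 Å to 2.19 Å, the card's estimate is 2.16 Å, the calculated length 2.22 Å. By how far its bonds have changed, this is an early transition state.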